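I begin with the drawing: `C[CH2:6][N:3](O)[CH:9]=[O:1]>>C/[CH:6]=[N:3]\O.[CH2:9]=[O:1]`. N3 carries three groups: a hydroxyl group, the ethyl group through C6, and the formyl group through C9. C6 holds a methyl group and H6. C9 holds O1 as its carbonyl oxygen. Now the bonds. C6-H6 breaks. C9-H6 forms. N3-C9 breaks as well. C6-N3 rises to a double bond. So one molecule becomes two. C6, H6, C9 and N3 close a ring of four atoms at the transition state. O1 stays outside that ring.

What would one expect from this? The forecaster pictured a four-atom hydrogen shift. It reasoned that H6 would have to bridge two carbons held close by N3. It judged the angles at C6, N3 and C9 to be far from ideal. The forecaster concluded that this shift would be costly. It also reasoned that breaking a carbon-nitrogen bond and a carbon-hydrogen bond would make the reaction uphill in electronic energy. That should push the transition state toward the product side and make it late. The forecaster argued that the hydrogen transfer would have to be well advanced before N3-C9 could release. It expected C6-H6 to change before C9-H6. It expected the cleavage of N3-C9 as a distinct later phase. So the path should run in two stages: hydrogen migration, then fragmentation.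

Now I follow the path. Barriers are counted from the minimum at the reactant end of the path; unless something else is named they are given in electronic energy, in the gas phase, at B3LYP-D3(BJ)/def2-SVP. Bond orders are Wiberg bond orders in the IAO basis. Where does the transition state lie? The transition state lies at 63% of the stretch of the path in which the bonds change. The bonds to watch there are C9-H6, C6-H6 and N3-C9. At 63% of the stretch of the path in which the bonds change the electronic energy at B3LYP-D3(BJ)/def2-SVP in the gas phase is 81.3 kcal/mol above the minimum at the reactant end of the path, with C9-H6 at 1.27 Å (bond order 0.56), C6-H6 at 1.53 Å (0.29), N3-C9 at 1.72 Å (0.61). The climb comes out as an 81.3 kcal/mol barrier in electronic energy above the minimum at the reactant end of the path at B3LYP-D3(BJ)/def2-SVP in the gas phase, beside a 79.4 kcal/mol barrier in electronic energy above the minimum at the reactant end of the path at ωB97M-V/def2-TZVP//B3LYP-D3(BJ)/def2-SVP in the gas phase. As to the height, the blind forecast of 62.0 kcal/mol for the barrier in electronic energy above the minimum at the reactant end of the path at B3LYP-D3(BJ)/def2-SVP in the gas phase was 19.3 kcal/mol too low. The blind forecast that the transition state would be late holds: judged by how far the bond changes have come, the transition state is late.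

Next, the timing. Where is each of the three bonds half changed? C6-H6 is half changed at 57% of the stretch of the path in which the bonds change, C9-H6 is half changed at 59% of that stretch, and N3-C9 is half changed at 61% of that stretch. Do C6-H6 and N3-C9 go as a pair? Along the path C6-H6 and N3-C9 change together. The blind forecast that the path would run in two stages does not hold: along the path the bonds change in one stage. For the two bonds at H6, the forecast that C6-H6 would change before C9-H6 along the path stays open: the calculation does not settle it.

Then I go to the close of the stretch and read C9-H6 and N3-C9 again. At 100% of the stretch of the path in which the bonds change the electronic energy at B3LYP-D3(BJ)/def2-SVP in the gas phase is 49.8 kcal/mol above the minimum at the reactant end of the path, with C9-H6 at 1.12 Å (bond order 0.89), C6-H6 at 2.20 Å (0.01), N3-C9 at 2.15 Å (0.15). One caution: the point at 100% of that stretch is not the path's end: its energy stands 21.0 kcal/mol above the minimum at the product end of the path. The calculation gives a 28.8 kcal/mol reaction energy in electronic energy between the minima at the two ends of the path at B3LYP-D3(BJ)/def2-SVP in the gas phase.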